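`FC(F)(F)/[CH:3]=[CH:5]/[CH:2]=[CH2:9].c1cc(C[CH:7]=[O:8])ccn1`

Both reactions start from the same aldehyde, `[O:8]=[CH:7]Cc1ccncc1`, whose carbonyl carbon is C7 and whose oxygen is O8, and in both a diene adds across that carbon-oxygen double bond. The diene chain runs C9, C2, C5, C3 in both, and C9 is a methylene end in both. Two bonds form, C9-C7 and C3-O8, and they close a six-membered ring that contains the oxygen. C7-O8 drops to a single bond, C9-C2 and C5-C3 drop to single bonds, and C2-C5 rises to a double bond.

What differs is one group on C3. In the trifluoromethyl member, drawn as `FC(F)(F)/[CH:3]=[CH:5]/[CH:2]=[CH2:9].c1cc(C[CH:7]=[O:8])ccn1>>FC(F)(F)[C@@H:3]1[CH:5]=[CH:2][CH2:9][C@H:7](Cc2ccncc2)[O:8]1`, C3 carries that group and one hydrogen; in the hydrogen member, with the diene `[CH2:9]=[CH:2][CH:5]=[CH2:3]`, C3 is a methylene end. The varied group therefore sits directly on an atom that gains a bond, and C9, the other end of the diene, lies three bonds away from C3 along the chain.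

How high does the barrier stand with this group in place? Does anything change at C3 itself, or at C9-C7 on the other end of the diene? Where does the step end?

For the energies, what follows is electronic energy at ωB97M-V/def2-TZVP on geometries from B3LYP-D3(BJ)/def2-SVP in the gas phase, with each barrier counted from the separated molecules, wherever nothing else is named. For these two dienes, going from the hydrogen member to the trifluoromethyl member raises the barrier in electronic energy above the separated molecules at ωB97M-V/def2-TZVP//B3LYP-D3(BJ)/def2-SVP in the gas phase by 1.1 kcal/mol, from 23.7 kcal/mol to 24.8 kcal/mol.

At the transition state of each member the reacting atoms form a ring of six atoms, endo in shape. Along the path, the transition state is central in both members. For what follows on the electrons, bond orders are Wiberg bond orders in the IAO basis and charges are IAO charges, at B3LYP-D3(BJ)/def2-SVP.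

The next bond to ask about is C3-O8, the one at the carbon that carries the varied group. What charge sits on C3 at the saddle point? In the calculation, the charge on C3 at the transition state of the hydrogen member, -0.13 e, is more negative than that at the transition state of the trifluoromethyl member, -0.05 e.

The other new bond, C9-C7, joins the unsubstituted end of the diene to the carbonyl carbon. How far have the two new bonds come, what charges sit on C9, C7 and O8, and how evenly do the bonds change? The two members are about the same in the mean share of their change in bond order that the two forming bonds have made, the charge on C9, the charge on C7, the charge on O8 and the synchronicity, all at the transition state.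

Each product is a six-membered ring that keeps one carbon-carbon double bond, C2-C5, and has O8 bonded to both C3 and C7. For the overall step, the reaction energy in electronic energy between the separate, relaxed molecules of the two sides at ωB97M-V/def2-TZVP//B3LYP-D3(BJ)/def2-SVP in the gas phase for the hydrogen member, -29.3 kcal/mol, and that for the trifluoromethyl member, -29.6 kcal/mol, are about the same.

One further pair of barriers remains. The barrier in electronic energy above the separated molecules at B3LYP-D3(BJ)/def2-SVP in the gas phase for the hydrogen member, 17.4 kcal/mol, and that for the trifluoromethyl member, 17.8 kcal/mol, are about the same.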